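A ketene is being pushed out of a chain, the forecaster thought on seeing the structures. I write the step down before I go on: `C=[C:2](C)[C:1](=O)[CH2:5][C:6](=O)O>>O=[C:1]=[CH2:5].C=[C:2](C)[C:6](=O)O`.

I read the drawing myself. In the reactant `C=[C:2](C)[C:1](=O)[CH2:5][C:6](=O)O`, C2 is bonded to C1, C1 to C5, and C5 to C6. C1 is a ketone carbon. C6 is the carbon of the acid group. C2 carries a methyl group and a terminal methylene group. On the product side stand two molecules, `O=[C:1]=[CH2:5]` and `C=[C:2](C)[C:6](=O)O`. So C6-C2 forms. C5-C6 breaks. C1-C2 breaks. C5-C1 rises to a double bond. The four reacting atoms form a ring of four at the saddle point.

Now the reasoning from the structures alone. The forecaster reasoned that a four-centre exchange of carbon-carbon bonds would have poor orbital overlap. It reasoned that no hydrogen transfer would be at hand to ease the exchange. The barrier should therefore be very high, in the forecaster's view. The forecaster thought that some features would soften it. The migrating carbon was thought to offer a low-lying empty orbital. The forecaster argued that the unsaturation at C2 would help, and that the oxygen on C1 would help to build the cumulated system.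

On the geometry, the forecaster pictured the acid carbon between C5 and C2, and it expected that carbon to be largely detached from both. It expected C5-C6 to be substantially stretched. It expected C6-C2 to be somewhat further along, since C2 would still be partly bound to C1 in the tight ring. The forecaster concluded from the stretched breaking bond and the advanced forming bond that the transition state should be late.

That is the forecast. I turn to the calculation.

The energies are electronic energies at B3LYP-D3/TZVP in the gas phase, each side as the set optimised it, each molecule on its own: the energies and the saddle point come from the RGD1 data set, which assigned the saddle point to this reaction with a trained classifier and reports no path followed from it at a DFT level. Ours are the bond orders (Wiberg, IAO basis) and the IAO charges, at B3LYP-D3(BJ)/def2-SVP on the set's geometries.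

I take the forming bond as my opening question. How long is it in the four-membered ring? The optimised saddle point has C6-C2 measuring 1.76 Å at the transition state. On that distance, the forecast of 1.90 Å for C6-C2 came out 0.14 Å too long, which counts as a hit.

Next the bond between the methylene carbon and the acid carbon. The same structure shows C5-C6 measuring 1.63 Å. The forecast of 2.20 Å for C5-C6 came out 0.57 Å too long.

One bond of the ring remains. I find C1-C2 measuring 2.08 Å. I set the two breaking bonds side by side: the bond order of C1-C2 at the transition state, 0.30, is smaller than that of C5-C6, 0.76. The bond inside the ketene unit comes with a bond order of 1.12 for C5-C1 at the transition state.

How high is the saddle point? The computed energies give a barrier of 84.7 kcal/mol above the reactant. As for the height, the blind forecast of 95.0 kcal/mol for the barrier came out 10.3 kcal/mol too high.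

I want the other two energies as well. The two sides differ by a reaction energy that comes to 22.4 kcal/mol. The back reaction faces a reverse barrier of 62.4 kcal/mol above the separate products.

Last question: how far has each bond come at the saddle point? Bond by bond: C6-C2 has made 65% of its change in bond order at the transition state, and C1-C2 has made 69% of its change in bond order. For the remaining one, C5-C6 has made 22% of its change in bond order. I note the mean too: on average the three forming and breaking bonds stand at 52% of their change in bond order. Where that places the saddle point: the blind forecast that the transition state would be late does not hold: this is a central transition state.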